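Let us put the step on the board and name the bonds: `F[C:5]1=[C:1](c2ccccc2)[C@@H:4]2CC[C@H:3]1[C:9]2=[O:7]>>[O+:7]#[C-:9].F[C:5]1=[CH:3]CC[CH:4]=[C:1]1c1ccccc1`. C3-C9 and C4-C9 have to break, and no new pair of atoms gets joined. C3-C5 and C1-C4 each rise to a double bond, C9-O7 rises to a triple bond, and C5-C1 drops to a single bond. C9 leaves with O7 as a molecule of its own. In the ketone, C9 bridges C3 and C4 across a six-membered ring that also holds C5, C1 and two methylene carbons; fluorine stands on C5 and the phenyl group on C1. The step drawn here, read from left to right, is a cheletropic loss of carbon monoxide from a cyclic ketone to a diene.

Two things are open for us. How high is the saddle point that lets C9 go? And how far does that number differ from level to level, with the structures held as they stand? The saddle point and the minima on both sides were optimised at B3LYP-D3(BJ)/def2-SVP. Every other level we take up is a single point on those geometries.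

For our convention, unless something else is named, barriers are counted from the reactant at its lowest located minimum and given in electronic energy, in the gas phase, at B3LYP-D3(BJ)/def2-SVP. The calculation places the step at a barrier of 35.6 kcal/mol above the reactant at its lowest located minimum, in electronic energy at B3LYP-D3(BJ)/def2-SVP in the gas phase. Between the two ends of the step we write a reaction energy that comes to 11.9 kcal/mol between the separate, relaxed molecules of the two sides, in electronic energy at B3LYP-D3(BJ)/def2-SVP in the gas phase.

What does B3LYP/6-31G(d) make of the same structures? The computed saddle point has a barrier of 35.1 kcal/mol above the reactant at its lowest located minimum, in electronic energy at B3LYP/6-31G(d)//B3LYP-D3(BJ)/def2-SVP in the gas phase. For the two ends we note a reaction energy that comes to 7.7 kcal/mol between the separate, relaxed molecules of the two sides, in electronic energy at B3LYP/6-31G(d)//B3LYP-D3(BJ)/def2-SVP in the gas phase. Going from B3LYP-D3(BJ)/def2-SVP to B3LYP/6-31G(d)//B3LYP-D3(BJ)/def2-SVP, in electronic energy in the gas phase, moves the barrier, counted from the reactant at its lowest located minimum, by 0.5 kcal/mol: the two values count as about the same.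

Next we hold on to the basis set of the geometry's own level and change the rest of the name, which brings us to ωB97X-D/def2-SVP. What stands at the saddle point now? In the calculation we find a barrier of 43.3 kcal/mol above the reactant at its lowest located minimum, in electronic energy at ωB97X-D/def2-SVP//B3LYP-D3(BJ)/def2-SVP in the gas phase. The two ends of the step carry a reaction energy that comes to 15.5 kcal/mol between the separate, relaxed molecules of the two sides, in electronic energy at ωB97X-D/def2-SVP//B3LYP-D3(BJ)/def2-SVP in the gas phase. Going from B3LYP-D3(BJ)/def2-SVP to ωB97X-D/def2-SVP//B3LYP-D3(BJ)/def2-SVP, in electronic energy in the gas phase, raises the barrier, counted from the reactant at its lowest located minimum, by 7.7 kcal/mol.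

Two levels remain on the board, M06-2X/def2-TZVP and ωB97M-V/def2-TZVP, and their names share one basis set. We begin with M06-2X/def2-TZVP. How high is the saddle point there? We write down a barrier of 35.5 kcal/mol above the reactant at its lowest located minimum, in electronic energy at M06-2X/def2-TZVP//B3LYP-D3(BJ)/def2-SVP in the gas phase. Beside it goes a reaction energy that comes to 5.2 kcal/mol between the separate, relaxed molecules of the two sides, in electronic energy at M06-2X/def2-TZVP//B3LYP-D3(BJ)/def2-SVP in the gas phase. Going from B3LYP-D3(BJ)/def2-SVP to M06-2X/def2-TZVP//B3LYP-D3(BJ)/def2-SVP, in electronic energy in the gas phase, moves the barrier, counted from the reactant at its lowest located minimum, by 0.1 kcal/mol: the two values count as about the same.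

One name remains on the board, with the same structures once more. What are its two numbers? For the saddle point the calculation has a barrier of 38.1 kcal/mol above the reactant at its lowest located minimum, in electronic energy at ωB97M-V/def2-TZVP//B3LYP-D3(BJ)/def2-SVP in the gas phase. For the two ends we enter a reaction energy that comes to 7.5 kcal/mol between the separate, relaxed molecules of the two sides, in electronic energy at ωB97M-V/def2-TZVP//B3LYP-D3(BJ)/def2-SVP in the gas phase. Going from B3LYP-D3(BJ)/def2-SVP to ωB97M-V/def2-TZVP//B3LYP-D3(BJ)/def2-SVP, in electronic energy in the gas phase, raises the barrier, counted from the reactant at its lowest located minimum, by 2.5 kcal/mol.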